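`[H]/N=[CH:1]\[N:9](C)[CH:3](C)[NH2:5]`

Four atoms, C1, N9, C3 and N5, make up the ring of reacting atoms at the saddle point of this step: `[H]/N=[CH:1]\[N:9](C)[CH:3](C)[NH2:5]>>C/[N:9]=[CH:3]\C.[H]/N=[CH:1]\[NH2:5]`. Read the way a synthetic chemist reads a drawing, the starting material `[H]/N=[CH:1]\[N:9](C)[CH:3](C)[NH2:5]` is a short open chain. C1 carries a hydrogen and a double bond to a nitrogen that bears its own hydrogen. N9 carries a methyl group and links C1 to C3. C3 holds a hydrogen, a methyl group and the amino nitrogen N5.

Nothing joins N5 to C1 in the starting material, and that is the bond to make: N5-C1 forms. In the same step N9-C1 breaks and C3-N5 breaks, while C3-N9 rises to a double bond. That makes one new bond, two broken ones and one bond that gains double-bond character. One molecule leaves as two: `C/[CH:3]=[N:9]\C`, in which N9 and C3 share the double bond, and `[H]/N=[CH:1]\[NH2:5]`, in which C1 holds both nitrogens.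

The saddle point and the minima on both sides were optimised at B3LYP-D3(BJ)/def2-SVP in the gas phase. Every other level here is a single point on those same structures. A chemist who takes a barrier from a paper has plain questions to put to this step. How high does the saddle point stand above the reactant end of the path? How far apart do the levels put that barrier? And what separates the two ends of the path?

Unless something else is named, an energy here is an electronic energy at B3LYP-D3(BJ)/def2-SVP in the gas phase, and a barrier is counted from the minimum at the reactant end of the path. Start with the geometry's own level, which gives a barrier of 72.4 kcal/mol in electronic energy above the minimum at the reactant end of the path at B3LYP-D3(BJ)/def2-SVP in the gas phase. The first single point returns a barrier of 72.8 kcal/mol in electronic energy above the minimum at the reactant end of the path at B3LYP/def2-SVP//B3LYP-D3(BJ)/def2-SVP in the gas phase. The second single point brings a barrier of 74.0 kcal/mol in electronic energy above the minimum at the reactant end of the path at M06-2X/def2-TZVP//B3LYP-D3(BJ)/def2-SVP in the gas phase. The third brings a barrier of 73.2 kcal/mol in electronic energy above the minimum at the reactant end of the path at ωB97M-V/def2-TZVP//B3LYP-D3(BJ)/def2-SVP in the gas phase.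

Now the two ends of the path, where one molecule has become two. The geometry's own level gives a reaction energy in electronic energy between the minima at the two ends of the path at B3LYP-D3(BJ)/def2-SVP in the gas phase that comes to 12.4 kcal/mol. The first single point returns a reaction energy in electronic energy between the minima at the two ends of the path at B3LYP/def2-SVP//B3LYP-D3(BJ)/def2-SVP in the gas phase that comes to 10.3 kcal/mol. The second brings a reaction energy in electronic energy between the minima at the two ends of the path at M06-2X/def2-TZVP//B3LYP-D3(BJ)/def2-SVP in the gas phase that comes to 14.6 kcal/mol. The third brings a reaction energy in electronic energy between the minima at the two ends of the path at ωB97M-V/def2-TZVP//B3LYP-D3(BJ)/def2-SVP in the gas phase that comes to 13.8 kcal/mol.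

Back to the barrier, with each single point set against the geometry's own level, in the same order. At B3LYP-D3(BJ)/def2-SVP, in electronic energy, the D3(BJ) dispersion term moves the barrier, counted from the minimum at the reactant end of the path, by 0.4 kcal/mol, which counts as about the same. For the second single point, going from B3LYP-D3(BJ)/def2-SVP to M06-2X/def2-TZVP//B3LYP-D3(BJ)/def2-SVP, in electronic energy in the gas phase, raises the barrier, counted from the minimum at the reactant end of the path, by 1.6 kcal/mol. And for the third, going from B3LYP-D3(BJ)/def2-SVP to ωB97M-V/def2-TZVP//B3LYP-D3(BJ)/def2-SVP, in electronic energy in the gas phase, moves the barrier, counted from the minimum at the reactant end of the path, by 0.8 kcal/mol, which counts as about the same.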